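In the reaction `CC[n:4]1[n:6][c:2](COC)[o:7][c:3]1=O>>CC[N-:4][N+:6]#[C:2]COC.O=[C:3]=[O:7]`, an ethyl group sits on N4 and a methoxymethyl group on C2, each attached through its methylene carbon. As drawn, from left to right, this step is a loss of carbon dioxide from a 1,3,4-oxadiazol-2(3H)-one to a nitrile imine. The reactant `CC[n:4]1[n:6][c:2](COC)[o:7][c:3]1=O` is a five-membered ring of two nitrogens, two carbons and one oxygen. Its atoms run in the order N4, N6, C2, O7, C3, and C3 also carries a carbonyl oxygen outside the ring. C3 therefore stands between N4 and O7, while C2 stands between N6 and O7 and is drawn with a double bond to N6. Two ring bonds break: C2-O7 and N4-C3. C3 departs with O7 and the carbonyl oxygen as carbon dioxide `O=[C:3]=[O:7]`, in which C3-O7 rises to a double bond. The other product `CC[N-:4][N+:6]#[C:2]COC` is an open chain that runs from the ethyl group through N4 and N6 to C2 and the methoxymethyl group. In this chain C2-N6 is drawn as a triple bond, N4 bears a formal negative charge and N6 a formal positive charge. No structure was relaxed in a solvent model: each such model acts on the gas-phase geometries as they are; a barrier is counted from the reactant at its lowest located minimum; the level is B3LYP-D3(BJ)/def2-SVP throughout, and the kind of energy is electronic. For this step a barrier of 49.1 kcal/mol in a conductor-like polarizable continuum model of acetonitrile stands beside one of 49.8 kcal/mol in the SMD (solvation model based on density) continuum model of acetonitrile; that makes a shift of +0.7 kcal/mol. With 111 steps of this class counted, the same change of model shifts the barrier by +0.5 kcal/mol in the median, and by +0.2 kcal/mol to +0.8 kcal/mol in eight of ten; this step is one of the counted; it lies within that span. As for a further step of this class, add 0.5 kcal/mol to the value in the conductor-like model of acetonitrile, and the result estimates that step's barrier in the SMD model of acetonitrile, in most cases within 0.3 kcal/mol, the farthest that the span runs from its median; such a margin leaves each model's own error aside; the margin of this class is larger than half of its median shift (0.3 kcal/mol against 0.5 kcal/mol): in eight of ten counted steps the barrier shifts the same way, by +0.2 kcal/mol at one end and +0.8 kcal/mol at the other. On the present step 49.1 kcal/mol plus 0.5 kcal/mol comes out at 49.6 kcal/mol; the barrier computed in the SMD model of acetonitrile is 49.8 kcal/mol, a distance of 0.2 kcal/mol, inside the margin; had nothing been added, 0.7 kcal/mol would lie between the two.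

How often such an estimate holds was counted on some computed cases of the class; for further cases it may hold less often.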